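What the forecaster could see was the drawn reaction `CO[C:9]([O:4][C@H:1](OC(F)(F)F)[CH:5]=[CH2:2])=[CH2:3]>>CO[C:9](=[O:4])[CH2:3][CH2:2]/[CH:5]=[CH:1]/OC(F)(F)F`, the bonds that change, the boat shape of the ring, and the level and medium of the calculation to come. What it could not see was any energy, length or bond order. The structures themselves say this. In the reactant `[CH2:2]=[CH:5][C@H:1]([O:4][C:9](=[CH2:3])OC)OC(F)(F)F` the oxygen O4 links two carbons. One is C9, which carries a methoxy group and a double bond to the methylene C3. The other is C1, which carries a trifluoromethoxy group and the vinyl group made of C5 and C2. In the product `CO[C:9](=[O:4])[CH2:3][CH2:2]/[CH:5]=[CH:1]/OC(F)(F)F` C9 is the carbon of a methyl ester, and the trifluoromethoxy group sits on a double bond. The bond C3-C2 forms. The bond O4-C1 breaks. C9-O4 rises to a double bond and C1-C5 rises to a double bond. C3-C9 drops to a single bond and C5-C2 drops to a single bond. The reacting atoms C3, C9, O4, C1, C5 and C2 make up a ring of six atoms at the transition state.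

The forecaster reasoned that the methoxy group on C9 would push electron density toward the breaking bond. It expected the oxygen-carbon bond to be well stretched at the saddle point while the new carbon-carbon contact would still be long. The forecaster thought that the trifluoromethoxy oxygen could share a lone pair with C1 as the bond to O4 lengthens, though it expected the fluorines to blunt that help. Both groups were expected to bring the barrier below that of an unsubstituted parent. The forecaster argued that the boat would cost extra energy against a chair, and it expected the barrier to end up correspondingly above its estimate for the chair. The electronic reorganisation as a whole should, in the forecaster's view, stand midway between the two sides, so that the guess for the transition state was central.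

The geometry comes before the energy. For the new carbon-carbon contact the optimised saddle point has a C3-C2 distance of 2.57 Å at the transition state, against a C3-C2 distance of 1.54 Å at the product end of the path. The blind forecast of 2.30 Å for C3-C2 at the transition state is 0.27 Å shorter than the calculated value. The oxygen-carbon bond starts from an O4-C1 distance of 1.41 Å at the reactant end of the path and reaches an O4-C1 distance of 1.88 Å at the transition state. On this second length, the forecast of 2.20 Å for O4-C1 is 0.32 Å longer than the calculated value.

How far the electrons have moved is a separate question from the distances, and it needs a convention: by bond order is meant the Wiberg bond order in the IAO basis, by charge the IAO charge, at B3LYP-D3(BJ)/def2-SVP. In these terms the saddle point shows a bond order of 0.22 for C3-C2 at the transition state and a bond order of 0.44 for O4-C1. Set against the product values, C3-C2 has covered 23% of the way to its product bond order, whereas O4-C1 has covered 54% of the way to its product bond order. The four bonds of the ring that only change their order stand at a bond order of 1.30 for C9-O4, a bond order of 1.27 for C1-C5 and a bond order of 1.50 for C3-C9, with a bond order of 1.64 for C5-C2. For the pair that forms and breaks, on average the two forming and breaking bonds stand at 38% of their change in bond order. As to where the saddle point lies along the path, the blind forecast that the transition state would be central does not hold: the saddle point is early.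

The energy remains. Its convention is stated once: energies are given in free energy (low modes after Grimme, 1 M) at ωB97X-D/def2-TZVP//B3LYP-D3(BJ)/def2-SVP in the gas phase, unless something else is named, and a barrier is counted from the reactant at its lowest located minimum. The step as a whole has a reaction energy in free energy (low modes after Grimme, 1 M) between the separate, relaxed molecules of the two sides at ωB97X-D/def2-TZVP//B3LYP-D3(BJ)/def2-SVP in the gas phase that comes to -34.1 kcal/mol. The climb to the boat saddle point is found in the calculation as a 27.0 kcal/mol barrier in free energy (low modes after Grimme, 1 M) above the reactant at its lowest located minimum at ωB97X-D/def2-TZVP//B3LYP-D3(BJ)/def2-SVP in the gas phase. The blind forecast of 28.0 kcal/mol for the barrier in free energy (low modes after Grimme, 1 M) above the reactant at its lowest located minimum at ωB97X-D/def2-TZVP//B3LYP-D3(BJ)/def2-SVP in the gas phase lies 1.0 kcal/mol over the calculated value and counts as a hit.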